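`COC(=O)[C:6]1=[C:4](C)[CH2:9][S@@:5](=O)[O:7][CH2:1]1>>COC(=O)[C:6]([C:4](C)=[CH2:9])=[CH2:1].O=[S:5]=[O:7]`

`C[C:4]1=[C:6](OC(F)(F)F)[CH2:1][O:7][S@:5](=O)[CH2:9]1>>C[C:4]([C:6](OC(F)(F)F)=[CH2:1])=[CH2:9].O=[S:5]=[O:7]`

The pair shown is made of two reactions of a single class: each time, from left to right as drawn, a retro-hetero-Diels-Alder loss of sulfur dioxide from a sultine to a diene.

The two structures differ in the group on C6: the methoxycarbonyl member carries a methoxycarbonyl group there, the trifluoromethoxy member a trifluoromethoxy group. On the left-hand side of each reaction stands one molecule, a six-membered sultine ring running through C1, O7, S5, C9, C4 and C6, with a double bond between C4 and C6. On the right-hand side stand two molecules: the open-chain diene, whose four-carbon backbone is C9, C4, C6 and C1, and sulfur dioxide, which holds S5 and O7. The same bonds change in both members. C9-S5 breaks and C1-O7 breaks. C9-C4 rises to a double bond, C6-C1 rises to a double bond and O7-S5 rises to a double bond, while C4-C6 drops to a single bond. The changed group stands directly on an atom whose bonds change, on both sides of each reaction: on the left C6 is a ring atom bonded to C1 and C4, and on the right it is an inner carbon of the diene. The methoxycarbonyl group is attached to C6 through its carbonyl carbon, the trifluoromethoxy group through its oxygen.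

Reactants and products keep the structures optimised at B3LYP-D3(BJ)/def2-SVP, where their harmonic frequencies are computed as well; two reaction energies within 1.0 kcal/mol of each other are too close to call; otherwise the more negative one is named as the lower; only the kind of energy changes; level and medium stay B3LYP-D3(BJ)/def2-SVP and the gas phase; both reaction energies are defined alike: the difference between the separate, relaxed molecules of the two sides, with the left-hand side subtracted; in the free energies the temperature is 298.15 K and each molecule is an ideal gas at 1 atm; where one molecule becomes two, vibration is traded for the free motion of a further molecule, and the entropy so gained puts the reaction energy in free energy below the electronic one.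

The methoxycarbonyl member's reaction energy in electronic energy amounts to 16.9 kcal/mol, the trifluoromethoxy member's to 15.1 kcal/mol; the trifluoromethoxy member's reaction energy is the lower of the two, by 1.8 kcal/mol.

The methoxycarbonyl member has a reaction energy of 1.0 kcal/mol in free energy, the trifluoromethoxy member one of -1.1 kcal/mol; the two differ by 2.1 kcal/mol, with the trifluoromethoxy member the lower.

The trifluoromethoxy member's reaction energy less the methoxycarbonyl member's equals the energy of an exchange on paper, in which the trifluoromethoxy member's reaction runs forwards and the methoxycarbonyl member's backwards.

From electronic energy to free energy, -15.9 kcal/mol is the shift of the methoxycarbonyl member's reaction energy and -16.2 kcal/mol that of the trifluoromethoxy member's; the difference between the two changes by 0.3 kcal/mol, from -1.8 kcal/mol to -2.1 kcal/mol.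

The count for this class covers 306 pairs built from 266 reactions: signs aside, the median is 16.2 kcal/mol for a reaction energy's shift and 0.4 kcal/mol for a difference's change, and 0.7 kcal/mol bounds the change in eight pairs out of ten; ranking is possible in electronic energy for 159 pairs: in free energy the ranking comes out the same in 138, opposite in none, too close to call in 21; this pair is one of the pairs counted for the class.

Looking ahead to the next pair of this class, no correction is applied: the difference in electronic energy is taken over in free energy, and eight times out of ten that misses by 0.7 kcal/mol or less; in 138 of the 159 ranked pairs the lower member stays the same; a difference changes by 0.4 kcal/mol in the median, a reaction energy on its own shifts by 16.2 kcal/mol: at least twice as much; the 0.7 kcal/mol reflects how the differences scatter, not how accurate the harmonic treatment is.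

The rule, applied to this pair, misses by 0.3 kcal/mol, within the 0.7 kcal/mol allowed; in electronic energy as in free energy, the lower reaction energy belongs to the trifluoromethoxy member.

How often such an estimate holds was counted on some computed cases of the class; for further cases it may hold less often.

The def2-SVP basis is too small for the bonds of oxidised sulfur. On the same geometries the more reliable ωB97M-V/def2-TZVP gives electronic reaction energies of +9.9 kcal/mol for the methoxycarbonyl member and +8.7 kcal/mol for the trifluoromethoxy member. In free energy that makes -6.0 kcal/mol for the methoxycarbonyl member, which is downhill, not uphill.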